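`C[Si](C)(C)C[C@H:4](C)[C:5](=O)[CH:8]=[N+:9]=[N-:1]`

The carbonyl carbon C5 of the reactant, a diazo ketone, is flanked by two quite different carbons in `C[Si](C)(C)C[C@H:4](C)[C:5](=O)[CH:8]=[N+:9]=[N-:1]>>C[Si](C)(C)C[C@H:4](C)[CH:8]=[C:5]=O.[N:9]#[N:1]`. The step drawn here, read from left to right, is a Wolff rearrangement. On one side of C5 lies C4, a stereocentre bearing a hydrogen, a methyl group and a methylene group. That methylene carbon carries the trimethylsilyl group, so the silicon atom is separated from C4 by one carbon and is attached to no reacting atom. On the other side of C5 lies C8, which bears a hydrogen and the diazo unit. In that unit N9 is the central nitrogen, with the formal positive charge, and N1 is the terminal nitrogen, with the formal negative charge. C5 also bears the carbonyl oxygen, which remains on C5 on both sides of the arrow.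

Five bonds change between these atoms. C4-C5 breaks, C8-N9 breaks, and the new bond C4-C8 forms in the same step. C5-C8, drawn single in the reactant, rises to a double bond. N9-N1, drawn double in the reactant, is drawn triple in the dinitrogen that leaves, and the formal charges on N9 and N1 are gone there. The organic product is a ketene: C8 now bears C4 and its hydrogen, and C5 carries a double bond to C8 and a double bond to oxygen. C4 keeps its hydrogen, methyl group and methylene group, and its drawn configuration carries over with C8 in the place of C5.

Counted from the reactant at its lowest located minimum: electronic energies, gas phase, geometries from B3LYP-D3(BJ)/def2-SVP throughout. This step's barrier is 47.0 kcal/mol at B3LYP-D3(BJ)/def2-SVP and 42.1 kcal/mol at B3LYP-D3(BJ)/def2-TZVP: it moves by -4.9 kcal/mol. Its class, 97 steps computed alike, has a median of -5.7 kcal/mol for that change, with eight of ten from -6.3 kcal/mol to -4.9 kcal/mol: this step lies at the upper edge of that span. What to allow for on a next step of this class computed alike: 0.8 kcal/mol around the barrier at B3LYP-D3(BJ)/def2-SVP with the class's median added, as in eight of ten or more of these steps. This step's own sum, 41.3 kcal/mol, misses its barrier at B3LYP-D3(BJ)/def2-TZVP by 0.8 kcal/mol: within the allowance.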